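Which bonds change in the step `CO[C:7]1=[CH:10][C@H:5]2[O:3][C:2](=O)[C@@H:6]1[C:9](OC)=[C:4]2C>>CO[c:7]1[cH:10][cH:5][c:4](C)[c:9](OC)[cH:6]1.O=[C:2]=[O:3]`, and how high is its barrier? In `CO[C:7]1=[CH:10][C@H:5]2[O:3][C:2](=O)[C@@H:6]1[C:9](OC)=[C:4]2C` the bridgeheads are C5 and C6, each bearing one hydrogen. C5 carries the ring oxygen O3, and C6 carries the carbonyl carbon C2, with O3 and C2 bonded to each other in a lactone bridge. Next to C6 stand C7 and C9, each bearing a methoxy group. Next to C5 stand C10, which bears one hydrogen, and C4, which bears a methyl group. The other two bridges are the double bonds C7-C10 and C9-C4. As drawn, from left to right, this step is a retro-Diels-Alder loss of carbon dioxide from the bicyclic adduct of a 2-pyrone and an alkyne. C6-C2 and C5-O3 break. O3-C2 rises to a double bond, and C2 leaves with both its oxygens as `O=C=O`. What is new in `CO[c:7]1[cH:10][cH:5][c:4](C)[c:9](OC)[cH:6]1` is the benzene ring through C4, C5, C6, C7, C9 and C10. In it, C6-C7, C6-C9, C10-C5 and C5-C4 gain double-bond character, and the double bonds C7-C10 and C9-C4 become ring bonds of the benzene. C5 and C6 now each bear their hydrogen as their one substituent. Electronic energies in the gas phase, barriers from the reactant at its lowest located minimum; both levels on geometries from B3LYP-D3(BJ)/def2-SVP. -1.5 kcal/mol: by so much this step's barrier moves from B3LYP-D3(BJ)/def2-SVP, 9.8 kcal/mol, to B3LYP-D3(BJ)/def2-TZVP, 8.3 kcal/mol. In its class, 357 steps computed alike, the same change comes to -1.6 kcal/mol in the median and to between -2.0 kcal/mol and -1.3 kcal/mol in eight of ten: this step lies inside that span. Take the barrier at B3LYP-D3(BJ)/def2-SVP of a next step computed alike and add the median of its class; the barrier at B3LYP-D3(BJ)/def2-TZVP should lie within 0.4 kcal/mol of that: eight of ten or more of the counted steps lay inside. On this step itself the barrier at B3LYP-D3(BJ)/def2-SVP lies 1.5 kcal/mol from the one at B3LYP-D3(BJ)/def2-TZVP; the median added brings it to 8.2 kcal/mol, 0.1 kcal/mol away: within the allowance. This step is itself among the 357 steps counted.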